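In the reaction `c1cc([C@@H]([C@H]2C(=O)N(Cc3ccccc3)CCC2)[OH:2])cc(Cl)c1Cl.CN(C)c1cc[n+:7]([C:3](=O)C)cc1.C(C)(=O)[O-:1]>>C1(=O)[C@H]([C@@H]([O:2][C:3](C)=O)c2ccc(Cl)c(Cl)c2)CCCN1Cc1ccccc1.[OH:1]C(=O)C.[n:7]1ccc(N(C)C)cc1`, the hydroxyl oxygen O2 of the substrate sits on a carbon that carries a dichlorophenyl ring and the lactam ring, and H2 is its hydrogen. C3 is the acetyl carbon of the acetyl dimethylaminopyridinium: it bears a methyl group and a carbonyl oxygen and is bonded to N7, the ring nitrogen with the positive charge. O1 is an oxygen of the acetate, which carries the negative charge.

Which bonds have to change? O2-C3 forms and H2-O1 forms; C3-N7 breaks and O2-H2 breaks.

The change drawn is an acyl transfer from an acyl pyridinium ion to an alcohol, with a carboxylate taking the proton.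

What should the transition state look like? The forecaster was given the drawings, the changing bonds, the method and what was asked, and no number. The forecaster reasoned that O2 would become a strong nucleophile only as it lost its proton. O2-H2 should therefore be clearly stretched at the transition state, with the proton nearly shared with O1. C3-N7 was expected to lengthen appreciably as C3 turned tetrahedral. The forecaster reasoned that this bond would stop short of breaking because expulsion of the pyridine should come after the addition.

How high should the barrier be? The forecaster reasoned that a tight ion pair would stabilise the reactants. It also expected the very electrophilic acylpyridinium and the good neutral leaving group to work against that. The forecaster judged that the cost would lie in reorganising the ion pair and pyramidalising the acyl carbon.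

And the calculated geometry? For the bonds that break, the structures give C3-N7 measuring 1.47 Å at the start of the path and O2-H2 at 1.03 Å at the path's start. On the reacting atoms the optimised structure shows lengths of 1.94 Å for O2-C3 and 1.05 Å for H2-O1 and 1.54 Å for C3-N7 and 1.49 Å for O2-H2 in the transition structure. For the new bonds the calculation returns O2-C3 measuring 1.33 Å at the product end of the path and H2-O1 at 0.99 Å at the end of the path. At the pyridine nitrogen, the blind forecast of 1.80 Å for C3-N7 in the transition structure is 0.26 Å longer than the calculated value. The forecast of 1.30 Å for O2-H2 is 0.19 Å shorter than the calculated value.

How strong is each bond at the transition state? The Wiberg bond orders are those of GFN2-xTB. For the new bonds the optimised structure gives a bond order of 0.38 for O2-C3 at the saddle and a bond order of 0.67 for H2-O1. The bonds that break carry a bond order of 0.81 for C3-N7 and a bond order of 0.16 for O2-H2.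

How high is the barrier, and where does the step end? Counting starts at the starting minimum, with gas-phase electronic energy; in that minimum the molecules lie together as one complex. Behind both energies and geometries stands OrbMol v2 (a neural network potential). The potential imitates ωB97M-V/def2-TZVPD. Every electronic energy carries a correction from a small network taught on like steps at the potential's target DFT level. The calculation returns a barrier of 10.9 kcal/mol. The blind guess of 10.0 kcal/mol for the barrier lies 0.9 kcal/mol under the calculated value. Next comes a -15.0 kcal/mol reaction energy between the minima at either end, the products staying together as one complex. One arrangement and conformer of the partners was followed, and a lower one is not ruled out. Zero-point energy is left out of the electronic energies, while a hydrogen moves in this step. Not drawn is a hydrogen bond at the end, from the former H2 to a carbonyl oxygen (one bond from C3). At the end of this path the pyridine has left the carbon; a shallow tetrahedral adduct on the way is not ruled out at the reference level.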